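On seeing the structures, the forecaster thought of a carboxyl carbon walking across a three-carbon frame. The reactant is `C=N[C:7](=[CH2:1])[CH:6](O)[C:8](=O)O` and the product is `C=N/[C:7]([CH2:1][C:8](=O)O)=[CH:6]\O`. What can be read off the drawing alone? C8 is the carbon of the acid group, and it is bonded to C6, the carbon that bears the hydroxyl group. C6 is joined to C7, which carries the imine nitrogen, and C7 is doubly bonded to the methylene carbon C1. In the product C8 sits on C1. So C6-C8 breaks and C8-C1 forms. C7-C1 drops to a single bond, and C6-C7 rises to a double bond. The reacting atoms C8, C6, C7 and C1 form a ring of four atoms at the transition state.

How costly should such a shift be? The forecaster reasoned that only bonds between carbons change, and it reasoned that a carbon group migrating in so small a ring would find no easy orbital route. It pictured the acid carbon bridging the two ends of the frame, with a partial bond to each. Two things were expected to ease the cost. The forecaster thought that the detaching acid fragment would spread its unpaired character into its carbonyl group. It thought that the imine nitrogen on C7 and the hydroxyl group on C6 would both support the developing allyl frame. The help from these groups was expected to be limited, and the forecaster concluded on a barrier for a shift assisted only in part.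

Where on the path should the saddle point lie? The forecaster assumed that the product would lie close in energy to the reactant. It inferred that the transition state would be central. The two partial bonds were expected to be stretched to like lengths. The forecaster guessed that the breaking bond would be the shorter of the two, since it thought that the hydroxyl-bearing end would grip the migrating carbon more tightly.

What has to be known before anything else? Whether the saddle point is one at all, and what moves in it. The optimised structure has a single imaginary frequency of 1081i cm-1. In that mode, C8-C1 makes up 58% of the stretching of the two forming and breaking bonds in the imaginary mode, and C6-C8 makes up 42% of the stretching of the two forming and breaking bonds in the imaginary mode.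

How long is the new bond there? The saddle point shows a C8-C1 distance of 2.13 Å at the transition state. On this distance, the forecast of 2.20 Å for C8-C1 was 0.07 Å too long, which counts as a hit. What length does this bond end at? The path ends with a C8-C1 distance of 1.53 Å at the product end of the path.

And the bond that is given up? It starts with a C6-C8 distance of 1.55 Å at the reactant end of the path, and the calculation finds a C6-C8 distance of 2.12 Å at the transition state. The forecast of 2.12 Å for C6-C8 was exactly right, which counts as a hit.

Lengths say how stretched the bonds are; how far has the bonding itself changed? A convention is needed here: by bond order is meant the Wiberg bond order in the IAO basis, by charge the IAO charge, at B3LYP-D3(BJ)/def2-SVP. With it, C8-C1 stands at 34% of its change in bond order at the transition state, and C6-C8 stands at 68% of its change in bond order. For the pair, on average the two forming and breaking bonds stand at 51% of their change in bond order. The frame of the ring has C6-C7 with a bond order of 1.22 and C7-C1 with a bond order of 1.21. As to the place of the saddle point on the path, the blind forecast that the transition state would be central holds: the transition state is central.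

What remains is the height of the climb, and an energy needs its terms stated: what follows is electronic energy at ωB97M-V/def2-TZVP on geometries from B3LYP-D3(BJ)/def2-SVP in the gas phase wherever nothing else is named, with each barrier counted from the minimum at the reactant end of the path. How do the two ends of the path compare? The step has a reaction energy of -9.8 kcal/mol in electronic energy between the minima at the two ends of the path at ωB97M-V/def2-TZVP//B3LYP-D3(BJ)/def2-SVP in the gas phase. At this level, the product lies further below the reactant than the forecaster had assumed. How high is the saddle point? The computed path has a barrier in electronic energy above the minimum at the reactant end of the path at ωB97M-V/def2-TZVP//B3LYP-D3(BJ)/def2-SVP in the gas phase that comes to 81.1 kcal/mol. Regarding that height, the blind forecast of 43.0 kcal/mol for the barrier in electronic energy above the minimum at the reactant end of the path at ωB97M-V/def2-TZVP//B3LYP-D3(BJ)/def2-SVP in the gas phase was 38.1 kcal/mol too low.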